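Notes to self, one step to walk through: `O=[C:5]1[CH:4]=[CH:1][C@H:9]1c1ccncc1>>O=[C:5]=[CH:4]/[CH:1]=[CH:9]\c1ccncc1`. Reading the left side: the reactant is a four-membered ring of carbons with a ketone built into it. C5 is the ketone carbon, double-bonded to oxygen. Its ring neighbours are C4 and C9. C9 carries one hydrogen and the pyridine ring, which is joined through the carbon opposite its nitrogen. C4 and C1 are the two alkene carbons of the ring, with one hydrogen each. On the right the ring is gone: C5 now stands between the oxygen and C4 in an open chain, and C9 sits at the far end of that chain with the pyridine ring still on it.

The step drawn here, read from left to right, is an electrocyclic ring opening of a cyclobutenone to a vinylketene.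

For these notes: by bond order is meant the Wiberg bond order in the IAO basis, by charge the IAO charge, at B3LYP-D3(BJ)/def2-SVP.

Now the drawn bookkeeping. C5-C9 breaks, and no bond forms between atoms that were apart. C5-C4 rises to a double bond, C1-C9 rises to a double bond, and C4-C1 drops to a single bond. That is a lot of reorganisation hanging on one broken bond, so the questions write themselves. How stretched is C5-C9 at the saddle point? How far has its bond order moved by then, and where do the other ring bonds stand? Where on the path does the saddle point lie? Does charge pile up at either end of the breaking bond? And how high is the climb, and where does the step end?

Start with the breaking bond. The path opens with a C5-C9 distance of 1.59 Å at the reactant end of the path and reaches a C5-C9 distance of 2.15 Å at the transition state. The saddle point has a bond order of 0.38 for C5-C9, and C5-C9 stands at 60% of its change in bond order. The remaining ring bonds come out at a bond order of 1.29 for C5-C4, a bond order of 1.28 for C1-C9 and a bond order of 1.49 for C4-C1. The saddle point is late, and the path has a single stage.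

On to the two ends of the breaking bond. The ketone carbon carries 0.38 e on C5 at the reactant end of the path and 0.42 e on C5 at the transition state. The pyridine-bearing carbon carries -0.17 e on C9 at the reactant end of the path and -0.23 e on C9 at the transition state.

That leaves the energy. The level here is ωB97M-V/def2-TZVP//B3LYP-D3(BJ)/def2-SVP in the gas phase and the kind of energy electronic energy, save where another is named; a barrier is measured from the reactant at its lowest located minimum. The climb comes out as a 27.7 kcal/mol barrier in electronic energy above the reactant at its lowest located minimum at ωB97M-V/def2-TZVP//B3LYP-D3(BJ)/def2-SVP in the gas phase. The step closes with a -4.8 kcal/mol reaction energy in electronic energy between the reactant and the product, each at its lowest located minimum at ωB97M-V/def2-TZVP//B3LYP-D3(BJ)/def2-SVP in the gas phase.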